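Notes on the drawing. Both reactions are one step, written here for the 2-fluorophenyl member: `O=[S@@:3]1[O:6][CH2:5][CH:8]=[CH:4][C@H:2]1c1ccccc1F>>O=[S:3]=[O:6].Fc1ccccc1/[CH:2]=[CH:4]/[CH:8]=[CH2:5]`. The ring holds C2, C4, C8, C5, O6 and S3, six atoms, with a double bond between C4 and C8 and an exocyclic oxygen on S3. C2 is tied to S3 on one side and to C4 on the other, and C5 is tied to O6. C2-S3 and C5-O6 break in the same step. C2-C4 and C8-C5 each rise to a double bond, C4-C8 drops to a single bond, and O6-S3 rises to a double bond. What leaves is sulfur dioxide, `O=S=O`, and what stays is the diene `C=C/C=C/c1ccccc1F`.

The one change is the aryl group on C2. The second member starts from `CC(=O)c1ccc([C@H:2]2[CH:4]=[CH:8][CH2:5][O:6][S@@:3]2=O)cc1` and gives the diene `[CH2:5]=[CH:8]/[CH:4]=[CH:2]/c1ccc(C(C)=O)cc1`. The varied group sits directly on C2, an atom whose bond to S3 breaks. In the 2-fluorophenyl member the fluorine stands on the ring carbon next to the one attached to C2. In the 4-acetylphenyl member the acetyl group stands on the ring carbon opposite that one.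

The forecaster reasoned that C2 would move from tetrahedral toward planar in the transition state. It thought the aryl ring would turn toward coplanarity with the forming diene. The forecaster expected the remote acetyl group to accept electron density through conjugation. The forecaster reasoned that the ortho fluorine would get in the way of the hydrogen on C4 as the ring turned. Its inductive pull should give less stabilization than the acetyl conjugation. The forecaster concluded that the 4-acetylphenyl member would have the lower barrier. It reasoned that the size of the gap would depend on the group being one bond removed from the breaking bonds.

Now the two barriers. The level is ωB97M-V/def2-TZVP//B3LYP-D3(BJ)/def2-SVP in the gas phase and the energies are given in electronic energy, unless something else is named; a barrier is counted from the reactant at its lowest located minimum. The blind forecast that the 4-acetylphenyl member would have the lower barrier holds: the barrier in electronic energy above the reactant at its lowest located minimum at ωB97M-V/def2-TZVP//B3LYP-D3(BJ)/def2-SVP in the gas phase for the 4-acetylphenyl member, 25.4 kcal/mol, is lower than that for the 2-fluorophenyl member, 26.7 kcal/mol. As for the spacing, the blind forecast of 1.5 kcal/mol for the gap by which the 4-acetylphenyl member would lie below the other, both barriers taken in electronic energy above the reactant at its lowest located minimum at ωB97M-V/def2-TZVP//B3LYP-D3(BJ)/def2-SVP in the gas phase, came out 0.2 kcal/mol too large, which counts as a hit. For my own reference, the barrier in electronic energy above the reactant at its lowest located minimum at ωB97M-V/def2-TZVP//B3LYP-D3(BJ)/def2-SVP in the gas phase of the 2-fluorophenyl member lies 1.3 kcal/mol above that of the 4-acetylphenyl member.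

On to each transition state. Both are exo, and the reacting atoms form a ring of six atoms. The aryl group hangs on C2, so start with C2-S3, then take C5-O6 at the other end of the ring. By bond order is meant the Wiberg bond order in the IAO basis, at B3LYP-D3(BJ)/def2-SVP. The two members are about the same in the mean share of their change in bond order that the two breaking bonds have made, the share of its change in bond order that C2-S3 has made, the share of its change in bond order that C5-O6 has made and the synchronicity, all at the transition state. On where each saddle point sits along the path, the transition state is central in both members.

Next, the end of the path, with the diene and sulfur dioxide apart. The reaction energy in electronic energy between the separate, relaxed molecules of the two sides at ωB97M-V/def2-TZVP//B3LYP-D3(BJ)/def2-SVP in the gas phase for the 4-acetylphenyl member, 6.0 kcal/mol, and that for the 2-fluorophenyl member, 6.8 kcal/mol, are about the same.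

One last comparison of the two members. The barrier in electronic energy above the reactant at its lowest located minimum at B3LYP-D3(BJ)/def2-SVP in the gas phase for the 4-acetylphenyl member, 17.3 kcal/mol, and that for the 2-fluorophenyl member, 18.3 kcal/mol, are about the same.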